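Read the groups off the drawing, and you will see what sits on each reacting atom: `CC(C)C[CH:8]=[CH2:4].FC(F)(F)[C:10](=[O:1])[O:2][OH:9]>>CC(C)C[C@H:8]1[CH2:4][O:9]1.FC(F)(F)[C:10]([OH:1])=[O:2]`. C8 carries an isobutyl group, and C4 is a bare methylene end of the double bond. In the peracid, C10 carries a trifluoromethyl group and the carbonyl oxygen O1. C10 is also joined through O2 to O9, which holds H9.

The step drawn here, read from left to right, is an epoxidation of an alkene by a peracid (the Prilezhaev reaction).

Which bonds must change? C4-O9 and C8-O9 form, O9-H9 and O9-O2 break, and H9-O1 forms. The right side of the drawing shows an epoxide, a three-membered ring, beside a carboxylic acid.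

What would you predict from the drawing alone? The forecaster reasoned that the isobutyl group made the alkene a modestly good nucleophile. It thought that the trifluoromethyl group made O9 markedly more electrophilic and the peracid unusually potent. It expected that group to lower the barrier. For the overall energy, the forecaster argued that a weak oxygen-oxygen bond and a carbon-carbon pi bond would be traded for two new carbon-oxygen bonds and a carboxylic acid. It expected this trade to run strongly downhill.

Now you need numbers, and you need to know what they mean. Unless the sentence names something else, read every energy as electronic energy at ωB97M-V/def2-TZVP on geometries from B3LYP-D3(BJ)/def2-SVP in the gas phase and every barrier as measured from the separated molecules.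

How high, then, is the climb to the saddle point? The calculation arrives at a barrier of 16.5 kcal/mol in electronic energy above the separated molecules at ωB97M-V/def2-TZVP//B3LYP-D3(BJ)/def2-SVP in the gas phase. The blind forecast of 13.0 kcal/mol for the barrier in electronic energy above the separated molecules at ωB97M-V/def2-TZVP//B3LYP-D3(BJ)/def2-SVP in the gas phase lies 3.5 kcal/mol under the calculated value.

Is that the only number you could quote for this saddle point? Keep the structures and change only the method. Keeping the structures of the saddle point and of the minima on both sides as B3LYP-D3(BJ)/def2-SVP gave them, the barrier in electronic energy above the separated molecules in the gas phase is 5.2 kcal/mol at B3LYP-D3(BJ)/def2-SVP, 8.3 kcal/mol at B3LYP/6-31G(d), 6.8 kcal/mol at B3LYP-D3(BJ)/def2-TZVP, 20.3 kcal/mol at M06-2X/def2-TZVP and 16.5 kcal/mol at ωB97M-V/def2-TZVP.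

Now set each of three levels against the one that produced the geometries. With B3LYP-D3(BJ)/def2-SVP as the reference, B3LYP/6-31G(d)//B3LYP-D3(BJ)/def2-SVP gives a barrier, counted from the separated molecules, that is 3.1 kcal/mol higher, in electronic energy in the gas phase. Next, with B3LYP-D3(BJ)/def2-SVP as the reference, B3LYP-D3(BJ)/def2-TZVP//B3LYP-D3(BJ)/def2-SVP gives a barrier, counted from the separated molecules, that is 1.6 kcal/mol higher, in electronic energy in the gas phase. Finally, with B3LYP-D3(BJ)/def2-SVP as the reference, M06-2X/def2-TZVP//B3LYP-D3(BJ)/def2-SVP gives a barrier, counted from the separated molecules, that is 15.1 kcal/mol higher, in electronic energy in the gas phase.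

Where does the step lead you? The step has a -53.2 kcal/mol reaction energy in electronic energy between the separate, relaxed molecules of the two sides at ωB97M-V/def2-TZVP//B3LYP-D3(BJ)/def2-SVP in the gas phase. The blind forecast of -57.0 kcal/mol for the reaction energy in electronic energy between the separate, relaxed molecules of the two sides at ωB97M-V/def2-TZVP//B3LYP-D3(BJ)/def2-SVP in the gas phase lies 3.8 kcal/mol under the calculated value. The path shows a -59.2 kcal/mol reaction energy in electronic energy between the minima at the two ends of the path at ωB97M-V/def2-TZVP//B3LYP-D3(BJ)/def2-SVP in the gas phase. The path also has a -59.2 kcal/mol reaction energy in electronic energy between the minima at the two ends of the path at B3LYP-D3(BJ)/def2-SVP in the gas phase.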